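Exam question: trace the reaction `CC(=O)Oc1ccc([C:2]#[N+:4][S-:7])cc1.[CH:8]#[CH:1]>>CC(=O)Oc1ccc(-[c:2]2[n:4][s:7][cH:1][cH:8]2)cc1` along its path from the reactant end to the product end, and say where the transition state lies, how high the barrier is and how the new bonds relate to each other.

Answer. C2 is joined to the benzene ring, and the para position of that ring bears the acetate ester group. N4 stands between C2 and S7; it carries the formal positive charge, and the terminal atom S7 carries the formal negative charge. The other molecule is `[CH:8]#[CH:1]`: C8 and C1 are its two carbons, each bearing one hydrogen and no other group. As drawn, from left to right, this step is a 1,3-dipolar cycloaddition of a nitrile sulfide to an alkyne.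

Two bonds form, C2-C8 and S7-C1. C2 and S7 are the two ends of the chain of three atoms, and C8 and C1 bridge those ends in the new ring. C2-N4 and C8-C1, triple bonds on the left of the arrow, stand as ring bonds on the right. The product holds a five-membered ring in which nitrogen and sulfur are neighbours. The ester group and the benzene ring appear unchanged on both sides of the arrow.

For the numbers, what follows is electronic energy at B3LYP-D3(BJ)/def2-SVP in the gas phase wherever nothing else is named, with each barrier counted from the complex of the two partners. Likewise, the bond orders are of Wiberg's kind, in the IAO basis.

How many stages does the path have? The path has a single stage.

Where does the transition state lie? The transition state lies at 22% of the stretch of the path in which the bonds change, and judged by how far the bond changes have come, the transition state is early. The atoms to look at there are C2 and C8, and S7 and C1. In the calculation, at 22% of the stretch of the path in which the bonds change the electronic energy at B3LYP-D3(BJ)/def2-SVP in the gas phase is 12.8 kcal/mol above the complex of the two partners, with C2-C8 at 2.28 Å (bond order 0.24), S7-C1 at 2.76 Å (0.23).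

How high is the barrier? The climb comes out as a barrier of 12.8 kcal/mol in electronic energy above the complex of the two partners at B3LYP-D3(BJ)/def2-SVP in the gas phase. Beside it stands a barrier of 15.3 kcal/mol in electronic energy above the complex of the two partners at ωB97M-V/def2-TZVP//B3LYP-D3(BJ)/def2-SVP in the gas phase.

Do C2-C8 and S7-C1 change together or one after the other? At the transition state, C2-C8 and S7-C1 are about equally far along. Over the stretch as a whole, C2-C8 is half changed at 43% of the stretch of the path in which the bonds change, and S7-C1 is half changed at 48% of that stretch.

Beyond the saddle point, the bonds to look at are again C2-C8 and S7-C1. Here, at 76% of the stretch of the path in which the bonds change the electronic energy at B3LYP-D3(BJ)/def2-SVP in the gas phase is 40.6 kcal/mol below the complex of the two partners, with C2-C8 at 1.53 Å (bond order 1.07), S7-C1 at 2.22 Å (0.92). The point at 76% of that stretch is not the path's end: its energy stands 35.6 kcal/mol above the minimum at the product end of the path. For the step, the calculation gives a -76.2 kcal/mol reaction energy in electronic energy between the minima at the two ends of the path at B3LYP-D3(BJ)/def2-SVP in the gas phase.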